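`Fc1cccc(C[N+:9]([B-:1](F)(F)[CH2:7][CH:5]=[CH2:4])=[CH2:8])c1>>Fc1cccc(C[N:9]([B:1](F)F)[CH2:8][CH2:4][CH:5]=[CH2:7])c1`

`CCCC[N+:9]([B-:1](F)(F)[CH2:7][CH:5]=[CH2:4])=[CH2:8]>>CCCC[N:9]([B:1](F)F)[CH2:8][CH2:4][CH:5]=[CH2:7]`

The pair shown is made of two reactions of a single class: each time, from left to right as drawn, a transfer of the allyl group from boron to the imine carbon within the adduct of an allylborane with an imine, over a ring of six, giving an aminoborane.

The single change between the two structures is one group: the 3-fluorophenyl member has a 3-fluorophenyl ring where the propyl member has a propyl chain. The left-hand side of each reaction is one molecule with two formal charges, positive on N9 and negative on B1. There, N9 is bonded to B1 and doubly bonded to C8, a methylene end, while B1 bears the allyl group through C7, with the double bond of that group between C5 and C4. The right-hand side of each reaction is one aminoborane molecule that carries neither formal charge, and B1 has three neighbours in it. In both members, C4-C8 is the new bond and C7-B1 breaks. C5-C7 rises to a double bond, C4-C5 drops to a single bond, and N9-C8 drops to a single bond. On the right-hand side, a chain runs from N9 through C8, C4 and C5 to C7, now a free methylene end. The changed group has the same place on both sides of each reaction: it is bonded to a methylene carbon, and that methylene carbon is bonded to N9. The group therefore sits not on an atom whose bonds change but on a neighbour of one. In the 3-fluorophenyl member, the fluorine stands meta to the ring carbon bonded to that methylene carbon.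

Reaction energies are ranked with their signs, the more negative being the lower, and not ranked at 1.0 kcal/mol or less apart; both reaction energies are defined alike: the difference between the reactant and the product, each at its lowest located minimum, with the left-hand side subtracted; the reaction energies compared are electronic ones, for the gas phase; the four numbers rest on the structures optimised at B3LYP-D3(BJ)/def2-SVP. At M06-2X/def2-TZVP the reaction energy of the 3-fluorophenyl member is -25.3 kcal/mol and that of the propyl member -23.2 kcal/mol, so that the 3-fluorophenyl member lies 2.1 kcal/mol lower. Taken at ωB97M-V/def2-TZVP, the reaction energy is -24.9 kcal/mol in the 3-fluorophenyl member's case and -23.0 kcal/mol in the propyl member's; the difference comes to 1.9 kcal/mol, and the lower value belongs to the 3-fluorophenyl member. The propyl member's reaction energy less the 3-fluorophenyl member's equals the energy of an exchange on paper, in which the propyl member's reaction runs forwards and the 3-fluorophenyl member's backwards. On going from M06-2X/def2-TZVP to ωB97M-V/def2-TZVP the reaction energy of the 3-fluorophenyl member shifts by +0.4 kcal/mol, the one of the propyl member by +0.2 kcal/mol: the difference goes from +2.1 kcal/mol to +1.9 kcal/mol, a change of 0.2 kcal/mol. From 134 reactions of this class 182 pairs were formed and counted: this change of level shifts a reaction energy by 0.3 kcal/mol and the difference within a pair by 0.2 kcal/mol, median sizes; in eight pairs out of ten the difference changes by at most 0.3 kcal/mol; a lower member is named at M06-2X/def2-TZVP in 128 pairs; at ωB97M-V/def2-TZVP that member stays lower in 113, gives way in none, and the call is too close in 15; the pairs counted for the class include this pair. For one more pair from the class, take the difference as it stands at M06-2X/def2-TZVP and use that value at ωB97M-V/def2-TZVP: eight pairs out of ten stay within 0.3 kcal/mol; the lower member stays the lower in 113 of 128 pairs that can be ranked; one reaction energy alone shifts by 0.3 kcal/mol in the median, more than the 0.2 kcal/mol of a difference but short of double; the counts compare one setting with the other and give no verdict on either level. Held against that rule, this pair's difference changes by 0.2 kcal/mol, within the rule's 0.3 kcal/mol; at M06-2X/def2-TZVP as at ωB97M-V/def2-TZVP, the lower reaction energy belongs to the 3-fluorophenyl member.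

How often such an estimate holds was counted on some computed cases of the class; for further cases it may hold less often.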